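`C[Si](C)(C)[C@@H:8]1[C:9](=O)[CH:7]=[C:3]1c1ccccn1>>C[Si](C)(C)/[CH:8]=[C:3](/c1ccccn1)[CH:7]=[C:9]=O`

`COC[C:3]1=[CH:7][C:9](=O)[C@H:8]1[Si](C)(C)C>>COC/[C:3]([CH:7]=[C:9]=O)=[CH:8]/[Si](C)(C)C`

The two reactions drawn here belong to one class: read from left to right, each is an electrocyclic ring opening of a cyclobutenone to a vinylketene.

What stays the same in the 2-pyridyl member and the methoxymethyl member is the core: a cyclobutenone, a four-membered ring with one ketone carbon, one ring double bond and one trimethylsilyl group. Going round the ring, C9 is the carbonyl carbon, C7 carries one hydrogen and is double-bonded to C3, and C8 carries one hydrogen and the trimethylsilyl group and is joined to both C3 and C9. One bond breaks: C9-C8, the ring bond between the carbonyl carbon and the carbon bearing silicon. No bond forms between atoms that were apart. In the same step, C9-C7 rises to a double bond, C3-C8 rises to a double bond and C7-C3 drops to a single bond. The one group that is changed sits on C3. In the 2-pyridyl member it is a pyridine ring joined through the carbon next to its nitrogen; in the methoxymethyl member it is a methylene carbon carrying a methoxy oxygen. C3 is neither end of C9-C8: it stands next to C8 and across the ring from C9, and its own two bonds C3-C8 and C7-C3 are among those that change. Each product is an open-chain vinylketene, with the ketene unit at C7 and C9 and the trimethylsilyl group on the alkene end at C8.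

Both members' barriers are counted from the reactant at its lowest located minimum; electronic energy and the gas phase hold for every barrier here; the energies at both levels rest on the geometries optimised at B3LYP-D3(BJ)/def2-SVP; gaps of 1.0 kcal/mol or less are left uncalled. At M06-2X/def2-TZVP the barrier is 24.4 kcal/mol for the 2-pyridyl member and 22.4 kcal/mol for the methoxymethyl member: the methoxymethyl member has the lower one, by 2.0 kcal/mol. The barriers at ωB97M-V/def2-TZVP are 25.0 kcal/mol for the 2-pyridyl member and 23.2 kcal/mol for the methoxymethyl member; the methoxymethyl member's is the lower by 1.8 kcal/mol. Between M06-2X/def2-TZVP and ωB97M-V/def2-TZVP the two barriers move by +0.6 kcal/mol (the 2-pyridyl member) and +0.8 kcal/mol (the methoxymethyl member); the gap, the methoxymethyl member's barrier less the 2-pyridyl member's, goes from -2.0 kcal/mol to -1.8 kcal/mol: a move of 0.2 kcal/mol. Taking the counted pairs of the class together, 350 pairs of 307 reactions, the same change of level moves a barrier by 0.8 kcal/mol in the median and a pair's gap by 0.2 kcal/mol, sizes without sign; eight of ten gaps move by 0.4 kcal/mol or less; 223 of the pairs have a gap that is called at M06-2X/def2-TZVP: at ωB97M-V/def2-TZVP the order is kept in 205 of these, turned round in none and too close to call in 18; this pair is one of those counted. For a further pair of this class, take the gap at M06-2X/def2-TZVP as the estimate of the gap at ωB97M-V/def2-TZVP, usually to within 0.4 kcal/mol; against a gap's 0.2 kcal/mol, a barrier's own median move is 0.8 kcal/mol: twice as much or more; how true either level is lies outside these numbers. The gap of this pair moves by 0.2 kcal/mol, which lies within the 0.4 kcal/mol of eight in ten; the methoxymethyl member has the lower barrier at M06-2X/def2-TZVP and at ωB97M-V/def2-TZVP alike: the order holds.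

How often such an estimate holds was counted on some computed cases of the class; for further cases it may hold less often.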